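Let us take a small molecule and draw it before anything changes. Here it is: `C/N=C(\O)CC(=O)O`, and with the labels we shall use, `C/[N:1]=[C:9](\O)[CH2:8][C:7](=O)[OH:3]`. Read it from the left with me. A methyl group sits on N1. N1 is doubly bonded to C9. C9 carries a hydroxyl group and the methylene carbon C8. C8 in turn is bonded to C7, the carbon of a carboxyl group, and C7 carries a carbonyl oxygen and the hydroxyl oxygen O3. Is there a ring anywhere? No, nothing in this drawing is cyclic. Keep the five labels in mind, you will need them throughout.

One atom, one label, from the first structure to the last: that is our bookkeeping. Among like atoms of a molecule the calculations do not say which one carries a label on. From the first structure to the last, by the labels: C7-N1 and C9-O3 are there at the end and were not at the start; C8-C7, N1-C9 and C7-O3 were there at the start and are not at the end.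

What do you want to know now? Which of these changes belongs to which step? What molecule stands between the two steps? How does each saddle point look, and how high is each barrier? We take the steps one by one.

Begin with the first step. In step 1 C7-N1 forms and C8-C7 breaks. That gives `C=C(O)N(C)C(=O)O`, or with labels `C[N:1]([C:7](=O)[OH:3])[C:9](O)=[CH2:8]`. Set the two drawings side by side. In the reactant the carboxyl group sits on C8; in the product it sits on N1. N1 now has three partners: its methyl group, C9 and C7. And the backbone? C8-C9 rises to a double bond, and C9-N1 drops to a single bond. C8 is a terminal methylene carbon in the product, and C9 keeps its hydroxyl group. Which atoms have to come close for this? At the saddle point the reacting atoms N1, C9, C8 and C7 form a ring of four atoms. The optimised structure has lengths of 1.52 Å for C7-N1 and 1.99 Å for C8-C7 at the saddle point of step 1. Lengths are one measure, and there is another; for it you need to know that the charges are IAO charges and the bond orders are of Wiberg's kind, in the IAO basis, at B3LYP-D3(BJ)/def2-SVP on the data set's geometries. How far has each bond come in that one picture? The calculation finds a C7-N1 bond order of 0.79 at the saddle point of step 1 and a C8-C7 bond order of 0.47. For the two backbone bonds you read a C8-C9 bond order of 1.16 and a C9-N1 bond order of 1.48.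

How high does this saddle point stand? A barrier counts from the side before its step, each molecule optimised on its own, and stands, like every energy here, at B3LYP-D3/TZVP in the gas phase; all are electronic energies, without zero-point or thermal corrections. The energies are the RGD1 data set's own, at B3LYP-D3/TZVP; the set tied each saddle point to its reaction by a trained classifier and reports no path followed from any of them at a DFT level; bond orders and charges are ours, at B3LYP-D3(BJ)/def2-SVP on its geometries. With that said, the computed result is a barrier of 52.2 kcal/mol for step 1. And between the two sides? There you have a reaction energy of 8.4 kcal/mol for step 1.

Turn to the second step, whose reactant is `[CH2:8]=[C:9](O)[N:1](C)[C:7](=O)[OH:3]`. In step 2 C9-O3 forms and N1-C9 and C7-O3 break. Look where these atoms sit in the reactant. O3 is the hydroxyl oxygen on C7, C7 sits on N1, and N1 sits on C9. How many molecules does the product side hold? Two: `CN=C=O` and `C=C(O)O`, with labels `C[N:1]=[C:7]=O` and `O[C:9]([OH:3])=[CH2:8]`. Read the nitrogen fragment. N1 keeps its methyl group and C7, and C7 keeps its carbonyl oxygen. N1-C7 rises to a double bond. C7 is thus doubly bonded on both sides, as drawn. Read the other fragment. C9 carries two hydroxyl groups, one of them with O3, and it is doubly bonded to the methylene carbon C8. What shape does the saddle point have? The reacting atoms N1, C7, O3 and C9 form a ring of four atoms there. Its geometry shows lengths of 1.75 Å for C9-O3 and 1.94 Å for N1-C9 and 1.55 Å for C7-O3 at the saddle point of step 2. In bond orders the three bonds that form or break come out as a C9-O3 bond order of 0.49, an N1-C9 bond order of 0.40 and a C7-O3 bond order of 0.67. The bond that stays inside the nitrogen fragment has an N1-C7 bond order of 1.41. And the energies? For the forward direction the calculation gives a barrier of 74.6 kcal/mol for step 2. Between the sides lies a reaction energy of 25.1 kcal/mol for step 2. Seen from the two products there is a reverse barrier of 49.5 kcal/mol for step 2.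

The final side is reached, and you may ask about the two steps as a whole.

We have joined these steps, which the data set holds as separate entries: one entry's product is the next entry's reactant, and its energies in the two entries agree within 0.05 kcal/mol. The numbers do not say that a molecule would take this road.

On that footing one height to begin with: you have the saddle point of step 1 lying 52.2 kcal/mol above the starting molecule.

The first group of statements is about the barriers, about where this road stops, and about how one height is built up. The largest barrier is step 2's, 74.6 kcal/mol; the largest rise, 83.0 kcal/mol, runs from the starting molecule to step 2's saddle point; both end at that saddle point: judged by electronic energy, no step of this chain is called the slowest. As for the closing side, this chain ends 33.5 kcal/mol above the starting molecule. The product of step 1 lies 8.4 kcal/mol above the starting molecule; step 2's barrier is 74.6 kcal/mol; so its saddle point lies 83.0 kcal/mol above the starting molecule.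

The second group is about the extremes of the profile and about the way back. The largest rise of this chain, 83.0 kcal/mol, runs from the starting molecule to the saddle point of step 2. The saddle point of step 2, 83.0 kcal/mol above the starting molecule, is the highest point of this chain. And what if you stand at `C=C(O)N(C)C(=O)O` and look both ways? Then from the product of step 1 the way back is lower than the way on: 43.8 kcal/mol back over step 1's saddle point, 74.6 kcal/mol on over step 2's.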